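Which bonds have to be made and broken in `C[C@H:6]1[CH:7]=[C:3](c2ccccc2F)[O:4]1>>C/[CH:6]=[CH:7]/[C:3](c1ccccc1F)=[O:4]`? One bond breaks: O4-C6.

As drawn, from left to right, this step is a four-electron ring opening of a 2H-oxete.

What stands on the left? The reactant is a four-membered ring of one oxygen and three carbons, with one carbon-carbon double bond inside the ring.

What stands on the right? The product is an open-chain ketone, an enone, whose carbonyl carbon is joined directly to a carbon-carbon double bond. The drawing places the methyl group and the carbonyl carbon on opposite sides of that double bond.

Which atoms are newly joined on the product side? None are: the step makes no bond between atoms that were apart in the ring.

What becomes of the three ring bonds that remain? O4-C3 rises to a double bond and becomes the carbonyl group of the ketone. C7-C6 rises to a double bond. C3-C7 drops to a single bond.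

What sits at the reacting atoms? C6 carries the methyl group and is a stereocentre in the reactant, drawn with one configuration; on the product side that stereocentre is gone. C3 carries a phenyl ring with a fluorine on the ring carbon next to the point of attachment. C7 carries one hydrogen.

The class is one in which one molecule becomes another; each reaction energy is the difference between the reactant and the product, each at its lowest located minimum: what the product side has, less what the reactant side has; the level is B3LYP-D3(BJ)/def2-SVP in the gas phase, for geometries and harmonic frequencies too. The electronic reaction energy of this step, -25.1 kcal/mol, becomes -25.5 kcal/mol with zero-point energy: the correction amounts to -0.4 kcal/mol. Every vibration keeps some energy even at absolute zero, its zero-point energy; as many molecules leave as entered, and what changes is how stiff the vibrations are. Class aside, over 14,077 computed steps in which one molecule becomes another, none larger than 26 non-hydrogen atoms, around a median of 0.0 kcal/mol, four in five of the corrections lie from -0.9 kcal/mol to +1.8 kcal/mol; where no class is known, nothing is added to the electronic reaction energy; keep a margin of 1.8 kcal/mol. Narrowed to this class (319 counted steps) the median correction is -0.5 kcal/mol and four in five fall between -0.9 kcal/mol and -0.2 kcal/mol; the step told here stands inside that range. The class's rule gives a further step's reaction energy with zero-point energy as its electronic reaction energy less 0.5 kcal/mol, give or take 0.4 kcal/mol, as far as that range reaches from the median; neither margin says how accurate a reaction energy is at this level: each measures the spread of the correction. This step by the coarser rule: -25.1 kcal/mol unchanged, against -25.5 kcal/mol from the calculation, a gap of 0.4 kcal/mol, inside that rule's margin of 1.8 kcal/mol. Worked with the class's median, -25.1 kcal/mol less 0.5 kcal/mol comes to -25.6 kcal/mol, 0.1 kcal/mol from the computed -25.5 kcal/mol, inside the class's margin of 0.4 kcal/mol; the nearer estimate is the class's.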